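What the forecaster could see were the structures, the bonds that change, the level and the medium; what it could not see was any number of the calculation. The step as drawn is `C/[C:5](O)=[N:9]/[NH:8]C.[O:6]=[CH2:3]>>C[C:5](O)(/[N:9]=[N:8]\C)[CH2:3][OH:6]`, and partner A is `C[NH:8]/[N:9]=[C:5](/C)O`, which bears H8, C5, N8 and N9, and partner B is `[CH2:3]=[O:6]`, which bears C3 and O6. Reading the drawing, H8 sits on N8 in partner A and on O6 in the product, so N8-H8 breaks and O6-H8 forms. C5 carries the hydroxyl and methyl groups, and C5-C3 forms between that carbon and the carbon of partner B. C5-N9 drops to a single bond, N9-N8 rises to a double bond, and C3-O6 drops to a single bond. At the transition state the reacting atoms H8, N8, N9, C5, C3 and O6 form a ring of six atoms.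

The forecaster reasoned that the hydroxyl and methyl groups would enrich C5 (probably a mistake for the hydroxyl, which sends its π density mainly to N9) and that the lone pair on N8 would push density toward C5. It reasoned that C5 should therefore be a competent attacker of C3. The forecaster thought that a hydrogen on nitrogen and partner B as the carbonyl component should ease the step. The forecaster argued that the carbon-nitrogen double bond of partner A should be rather strong, and that the new nitrogen-nitrogen double bond would be weaker than the bond it replaces. The forecaster concluded that the barrier should be moderate and not low. The forecaster pictured a partly made C5-C3 bond and H8 in transit between N8 and O6, and it concluded that the transition state should be central.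

On the path itself, the path has a single stage. For the new carbon-carbon bond, the optimised structure has a C5-C3 distance of 2.12 Å at the transition state, to be set beside a C5-C3 distance of 1.54 Å at the product end of the path. The blind forecast of 2.15 Å for C5-C3 at the transition state is 0.03 Å longer than the calculated value and counts as a hit. The new bond to oxygen comes out with an O6-H8 distance of 1.16 Å, to be set beside an O6-H8 distance of 0.97 Å at the product end of the path. The blind forecast of 1.30 Å for O6-H8 at the transition state is 0.14 Å longer than the calculated value. The bond that breaks starts from an N8-H8 distance of 1.02 Å at the reactant end of the path and stands at an N8-H8 distance of 1.35 Å at the transition state.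

To follow how far each bond has come, by bond order is meant the Wiberg bond order in the IAO basis, by charge the IAO charge, at B3LYP-D3(BJ)/def2-SVP. The three bonds to be made or broken show a bond order of 0.40 for C5-C3 at the transition state, a bond order of 0.49 for O6-H8 and a bond order of 0.37 for N8-H8. The remaining bonds of the ring show a bond order of 1.36 for C5-N9, a bond order of 1.43 for N9-N8 and a bond order of 1.36 for C3-O6. In terms of progress, C5-C3 stands at 42% of its change in bond order, while O6-H8 stands at 56% of its change in bond order and N8-H8 stands at 58% of its change in bond order. N8-H8 and O6-H8 are about equally far along at the transition state. On average the three forming and breaking bonds stand at 52% of their change in bond order at the transition state, and the calculation adds a synchronicity of 0.91 at the transition state. The blind forecast that the transition state would be central holds: this is a central transition state.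

The energies of the step remain. Barriers are counted from the complex of the two partners; unless something else is named they are given in electronic energy, in the gas phase, at ωB97M-V/def2-TZVP//B3LYP-D3(BJ)/def2-SVP. Among the frontier orbitals of the two partners, the gap from the HOMO of partner A to the LUMO of partner B at B3LYP-D3(BJ)/def2-SVP, 4.0 eV, is smaller than the gap from the HOMO of partner B to the LUMO of partner A at B3LYP-D3(BJ)/def2-SVP, 8.4 eV. On the cost of reaching the saddle geometry, the electronic distortion energy of partner A at B3LYP-D3(BJ)/def2-SVP in the gas phase, 64.9 kcal/mol, is larger than that of partner B, 13.1 kcal/mol. Set against this distortion is an electronic interaction energy of -39.4 kcal/mol between the two distorted partners at the transition state at B3LYP-D3(BJ)/def2-SVP in the gas phase. The two ends of the path are separated by a reaction energy in electronic energy between the minima at the two ends of the path at ωB97M-V/def2-TZVP//B3LYP-D3(BJ)/def2-SVP in the gas phase that comes to 1.7 kcal/mol. For the climb itself, one computed figure is a barrier in electronic energy above the separated molecules at B3LYP-D3(BJ)/def2-SVP in the gas phase that comes to 38.5 kcal/mol. The second figure is a barrier in electronic energy above the complex of the two partners at ωB97M-V/def2-TZVP//B3LYP-D3(BJ)/def2-SVP in the gas phase that comes to 42.7 kcal/mol. The blind forecast of 22.0 kcal/mol for the barrier in electronic energy above the complex of the two partners at ωB97M-V/def2-TZVP//B3LYP-D3(BJ)/def2-SVP in the gas phase lies 20.7 kcal/mol under the calculated value.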